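Exam question: which bonds change in the reaction `COC(=O)[C:5]#[N+:1][N-:7]C.CCOC(=O)[C:6]#[CH:8]>>CCOC(=O)[c:6]1[n:7](C)[n:1][c:5](C(=O)OC)[cH:8]1`, in what order do they change, and how high is the barrier?

Answer: two bonds have to be made, C5-C8 and N7-C6, and the drawing shows no bond that has to be broken. In `COC(=O)[C:5]#[N+:1][N-:7]C`, C5 carries the methyl ester group and is joined to N1 by a triple bond as drawn; N1 bears the formal positive charge, and its neighbour N7 bears the formal negative charge and a methyl group. In the other reactant, `CCOC(=O)[C:6]#[CH:8]`, C6 carries the ethyl ester group, C8 carries a hydrogen, and a triple bond joins the two. Reading the labels, C5 links to C8 and N7 links to C6. The product `CCOC(=O)[c:6]1[cH:8][c:5](C(=O)OC)[n:1][n:7]1C` holds a ring of five atoms, two of them nitrogen and three of them carbon. Taken in turn, the ring reads C6, N7, N1, C5, C8, with the methyl ester group on C5, the ethyl ester group on C6 and the methyl group on N7. C5-N1 and C8-C6, triple as drawn in the reactants, stand as ring bonds in the product.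

The step drawn here, read from left to right, is a 1,3-dipolar cycloaddition of a nitrile imine to an alkyne.

To follow the bonds along the path, note that the charges are IAO charges and the bond orders are of Wiberg's kind, in the IAO basis. Where does the transition state lie? The transition state comes at 16% of the stretch of the path in which the bonds change. Judged by how far the bond changes have come at the transition state, 13% on average (under 40% early, over 60% late), the transition state is early; the per cent of the stretch says where it lies on the way, which is another measure.

For the energies, unless something else is named, barriers are counted from the complex of the two partners and given in electronic energy, in the gas phase, at B3LYP-D3(BJ)/def2-SVP. How high does the path climb to the transition state? The calculation finds a 5.6 kcal/mol barrier at B3LYP-D3(BJ)/def2-SVP in the gas phase, in electronic energy, above the complex of the two partners. Beside it stands a 9.1 kcal/mol barrier at ωB97M-V/def2-TZVP//B3LYP-D3(BJ)/def2-SVP in the gas phase, in electronic energy, above the complex of the two partners.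

Do C5-C8 and N7-C6 change together or one after the other? Along the path C5-C8 changes before N7-C6. Along the path the bonds change in one stage.

Take C5-C8 and N7-C6 along the path. 25% of the way along the stretch of the path in which the bonds change, the electronic energy at B3LYP-D3(BJ)/def2-SVP in the gas phase lies 4.2 kcal/mol above the complex of the two partners; C5-C8 measures 2.08 Å (bond order 0.41), N7-C6 measures 2.53 Å (0.19). Then read the same two bonds, C5-C8 and N7-C6, once more. 99% of the way along that stretch, the energy lies at -86.0 kcal/mol; C5-C8 measures 1.44 Å (bond order 1.25), N7-C6 measures 1.44 Å (1.16). From the point at 99% of that stretch the energy has 27.7 kcal/mol yet to fall to the minimum at the product end of the path. The step as drawn has a reaction energy of -113.7 kcal/mol at B3LYP-D3(BJ)/def2-SVP in the gas phase, in electronic energy, between the minima at the two ends of the path.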